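Read from the drawn structure, the reactant `C/[C:8](N)=[C:3](/O)[C:6](N)=[O:7]` is a chain of four reacting atoms, C8, C3, C6 and O7. C8 carries a methyl group and an amino group and is joined to C3 by a double bond. C3 bears a hydroxyl group and is linked by a single bond to C6, the carbon of a primary amide, whose carbonyl oxygen is O7. In the product `C[C:8]1(N)[O:7][C:6](N)=[C:3]1O` the chain ends are joined, so a ring of four atoms appears in the drawing. C8-O7 forms. C3-C8 drops to a single bond, and C3-C6 rises to a double bond. C6-O7 drops to a single bond. The methyl group, the hydroxyl group and both amino groups stay on the atoms that carried them. At the saddle point the reacting atoms form a ring of four atoms.

The saddle point and the minima on both sides of it were optimised at B3LYP-D3(BJ)/def2-SVP in the gas phase, and every other level discussed below is a single point on those geometries. What is open is a matter of numbers. How high is the barrier at the geometry's own level? What do the other levels give for the same closure? How many kilocalories per mole separate one reading from another, and what share of that belongs to the dispersion term?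

A convention comes before any energy: what follows is electronic energy at B3LYP-D3(BJ)/def2-SVP in the gas phase wherever nothing else is named, with each barrier counted from the minimum at the reactant end of the path. For the barriers, level by level, the barrier in electronic energy above the minimum at the reactant end of the path in the gas phase, always with the saddle point and the minima on both sides as optimised at B3LYP-D3(BJ)/def2-SVP, comes to 51.1 kcal/mol at B3LYP-D3(BJ)/def2-SVP, 50.7 kcal/mol at B3LYP/def2-SVP and 50.2 kcal/mol at M06-2X/def2-TZVP.

The reaction energies are a separate matter. At the geometry's own level the closure has a reaction energy in electronic energy between the minima at the two ends of the path at B3LYP-D3(BJ)/def2-SVP in the gas phase that comes to 47.9 kcal/mol. The single point that omits the dispersion term yields a reaction energy in electronic energy between the minima at the two ends of the path at B3LYP/def2-SVP//B3LYP-D3(BJ)/def2-SVP in the gas phase that comes to 47.2 kcal/mol. The third level returns a reaction energy in electronic energy between the minima at the two ends of the path at M06-2X/def2-TZVP//B3LYP-D3(BJ)/def2-SVP in the gas phase that comes to 43.5 kcal/mol.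

There remain the shifts of the barrier against the geometry's own level, taken in the same order. As for the dispersion term, at B3LYP-D3(BJ)/def2-SVP, in electronic energy, the D3(BJ) dispersion term moves the barrier, counted from the minimum at the reactant end of the path, by 0.4 kcal/mol, which counts as about the same. For the remaining level, going from B3LYP-D3(BJ)/def2-SVP to M06-2X/def2-TZVP//B3LYP-D3(BJ)/def2-SVP, in electronic energy in the gas phase, moves the barrier, counted from the minimum at the reactant end of the path, by 0.9 kcal/mol, which counts as about the same.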